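What sits on the reacting atoms? The drawing answers: `Cl/[CH:8]=[CH:3]\[CH:1]=[CH2:2].FC[CH:7]=[O:5]>>FC[C@@H:7]1[C@@H:8](Cl)[CH:3]=[CH:1][CH2:2][O:5]1`. Chlorine sits on C8, at one end of the diene, and C2 at the other end is a bare methylene end. A fluoromethyl group sits on C7, the carbonyl carbon, whose oxygen is O5. The step drawn here, read from left to right, is a hetero-Diels-Alder reaction of a diene with a heterodienophile. Two bonds must form, C8-C7 and C2-O5, and the product ring holds six atoms. C7-O5 drops to a single bond, C8-C3 and C1-C2 drop to single bonds, and C3-C1 rises to a double bond.

What could be said of the height of the climb from this drawing alone? The forecaster reasoned that the fluoromethyl group would make C7 a better acceptor. It thought that the chlorine on C8 would be mildly activating but would also stand where the new C8-C7 bond must form. The forecaster argued that an aldehyde without a catalyst should react slower than an all-carbon partner. On the energy of the whole step, the forecaster reasoned that two pi bonds would become two sigma bonds, one of them a strong carbon-oxygen bond. It judged that lost conjugation in the diene and the carbonyl would leave the step less exothermic than an all-carbon cycloaddition, though it was mistaken about the carbonyl, which has a pi bond to lose but no conjugation.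

A barrier means nothing until its terms are fixed, and here the level is ωB97M-V/def2-TZVP//B3LYP-D3(BJ)/def2-SVP in the gas phase, energies are told in electronic energy and a barrier is measured from the separated molecules, save where something else is named. How high is the saddle point, then? The calculation finds a 27.8 kcal/mol barrier in electronic energy above the separated molecules at ωB97M-V/def2-TZVP//B3LYP-D3(BJ)/def2-SVP in the gas phase. The blind forecast of 28.5 kcal/mol for the barrier in electronic energy above the separated molecules at ωB97M-V/def2-TZVP//B3LYP-D3(BJ)/def2-SVP in the gas phase came out 0.7 kcal/mol too high, which counts as a hit.

Is that the number to trust, though? Vibration has to be asked about next, and here stands a 30.3 kcal/mol barrier in electronic energy with zero-point energy above the separated molecules at ωB97M-V/def2-TZVP//B3LYP-D3(BJ)/def2-SVP in the gas phase. The enthalpy of activation is the heat content of the saddle point minus that of the starting point: electronic energy plus zero-point and thermal energy, with the pressure-volume term. For this step the computed value is a 29.1 kcal/mol barrier in enthalpy above the separated molecules at ωB97M-V/def2-TZVP//B3LYP-D3(BJ)/def2-SVP in the gas phase. And the free energy? The harmonic treatment yields a 44.1 kcal/mol barrier in free energy (harmonic, 1 atm) above the separated molecules at ωB97M-V/def2-TZVP//B3LYP-D3(BJ)/def2-SVP in the gas phase. Does the handling of the low modes matter? That variant brings a 44.2 kcal/mol barrier in free energy (low modes after Grimme, 1 atm) above the separated molecules at ωB97M-V/def2-TZVP//B3LYP-D3(BJ)/def2-SVP in the gas phase. What of the standard state? The same variant on the other standard state brings a 42.3 kcal/mol barrier in free energy (low modes after Grimme, 1 M) above the separated molecules at ωB97M-V/def2-TZVP//B3LYP-D3(BJ)/def2-SVP in the gas phase.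

Where does the count begin? The two partners also form a complex at the reactant end of the path. From that minimum the calculation has a 28.6 kcal/mol barrier in electronic energy above the complex of the two partners at ωB97M-V/def2-TZVP//B3LYP-D3(BJ)/def2-SVP in the gas phase. The free energy from the same minimum comes to a 32.5 kcal/mol barrier in free energy (low modes after Grimme, 1 M) above the complex of the two partners at ωB97M-V/def2-TZVP//B3LYP-D3(BJ)/def2-SVP in the gas phase. How far apart do the two zeros lie? Counted from the complex of the two partners the barrier in electronic energy at B3LYP-D3(BJ)/def2-SVP in the gas phase is 3.1 kcal/mol higher than counted from the separated molecules. One caution: in a basis of this size each partner borrows the other's basis functions once the two are close, which lowers the complex and the transition state by a few kcal/mol against the separated molecules (basis-set superposition).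

Where does the step lead? The two sides show a reaction energy that comes to -29.6 kcal/mol in electronic energy between the separate, relaxed molecules of the two sides at ωB97M-V/def2-TZVP//B3LYP-D3(BJ)/def2-SVP in the gas phase. The blind forecast of -18.0 kcal/mol for the reaction energy in electronic energy between the separate, relaxed molecules of the two sides at ωB97M-V/def2-TZVP//B3LYP-D3(BJ)/def2-SVP in the gas phase came out 11.6 kcal/mol too high. The path shows a reaction energy that comes to -26.6 kcal/mol in electronic energy between the minima at the two ends of the path at ωB97M-V/def2-TZVP//B3LYP-D3(BJ)/def2-SVP in the gas phase. The geometry method shows a reaction energy that comes to -23.9 kcal/mol in electronic energy between the minima at the two ends of the path at B3LYP-D3(BJ)/def2-SVP in the gas phase.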